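Which bonds have to be made and broken in `C[Se@:6](=[O:5])[CH2:8]/[CH:2]=[CH:4]/c1ccc(C#N)cc1>>C[Se:6][O:5][C@H:4](c1ccc(C#N)cc1)[CH:2]=[CH2:8]`? The step drawn here, read from left to right, is a [2,3]-sigmatropic rearrangement of an allylic sulfoxide or selenoxide (the Mislow-Evans type). C4-O5 forms and C8-Se6 breaks. What is the reactant? It is a selenoxide: Se6 carries a methyl group, O5 and the methylene carbon C8, and it is drawn with a defined configuration. C8 is joined to C2, and C2 and C4 share a double bond drawn trans. What sits on C4? One hydrogen and a phenyl ring with a cyano group para to the point of attachment. And the product? O5 bridges C4 and Se6, and Se6 has the methyl group and O5 as its two partners. C4 carries hydrogen, the cyanophenyl ring, O5 and C2, and it is a stereocentre as drawn. C2-C8 rises to a double bond, with C8 as a methylene end. C4-C2 drops to a single bond, and Se6-O5 drops to a single bond. At the saddle point the reacting atoms form a ring of five atoms. As its zero a barrier has the reactant at its lowest located minimum; no structure was relaxed in a solvent model: each such model acts on the gas-phase geometries as they are; one level serves throughout, B3LYP-D3(BJ)/def2-SVP, and the energies are electronic. The barrier of this step is 8.2 kcal/mol in the gas phase, 11.9 kcal/mol in a conductor-like polarizable continuum model of acetonitrile, and the shift is +3.7 kcal/mol. Across the 157 steps counted in this class, eight of ten shifts lie from +1.9 kcal/mol to +3.4 kcal/mol, around a median of +2.8 kcal/mol; this step belongs to those counted and lies above that span. If a further step of this class is in question, to get the barrier in the conductor-like model of acetonitrile, add 2.8 kcal/mol to the one in the gas phase; the margin on that is 0.9 kcal/mol (so far does the span reach from its median); what the margin covers is the shift's spread among the counted steps, not a model's error. Taking this step as the case, 8.2 kcal/mol plus 2.8 kcal/mol is 11.0 kcal/mol; the barrier computed in the conductor-like model of acetonitrile is 11.9 kcal/mol, and that leaves 0.9 kcal/mol, inside the margin; the barrier in the gas phase, left as it is, lies 3.7 kcal/mol from the value computed in the conductor-like model of acetonitrile; a step past the span's end nearer the median may still be inside the margin, which goes by the longer side. With the geometries unchanged, a better level, ωB97M-V/def2-TZVP, gives this step a gas-phase barrier of 16.2 kcal/mol.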